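`C[C:7]1=[C:4](C)[CH:3](O)[C:1]1=O`

The bonds you have to name are C3-C1, C3-C4, C4-C7 and C1-C7, and the step that holds them is `C[C:7]1=[C:4](C)[CH:3](O)[C:1]1=O>>C[C:7](=[C:1]=O)/[C:4](C)=[CH:3]/O`. Steps of two public data sets, computed anew, with the same pattern of forming, breaking and order-changing bonds between the same elements make up its class.

What is the starting molecule? It is a cyclobutenone: a ring of four carbons, C1, C3, C4 and C7, closed as drawn. C1 is the carbonyl carbon of the ring, joined to C3 and to C7. C7 and C4 share the carbon-carbon double bond of the ring, and each of them bears one methyl group. C3 is the saturated ring carbon, and it bears a hydroxyl group and one hydrogen. Both structures are neutral, with no formal charge on any atom, and you have one molecule on each side of the arrow.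

What has to happen to the bonds? C3-C1 breaks, and with it the ring opens. You will find no new connection between atoms that were apart in the reactant: the other three bonds are already there and change their order. C4-C7 drops to a single bond. C3-C4 rises to a double bond. C1-C7 rises to a double bond. At the saddle point the reacting atoms form a ring of four atoms.

And what do you hold at the end? The product is an open-chain vinylketene. C1 is now a ketene carbon, bearing its oxygen and C7 and nothing else. C3 is now an enol carbon, still with its hydroxyl group and its hydrogen.

Counted from the minimum at the reactant end of the path: electronic energies, gas phase, geometries from B3LYP-D3(BJ)/def2-SVP throughout. From B3LYP/def2-SVP to B3LYP-D3(BJ)/def2-SVP this step's barrier goes from 24.5 kcal/mol to 24.0 kcal/mol: by -0.5 kcal/mol. Among the 40 steps of its class computed alike the median move is -0.4 kcal/mol; between -0.7 kcal/mol and -0.1 kcal/mol lie eight of ten: this step lies inside that span. In eight of ten or more of these steps the class's median, added to the barrier at B3LYP/def2-SVP, gave the barrier at B3LYP-D3(BJ)/def2-SVP to within 0.3 kcal/mol: on a next step of the class computed alike allow for that much. For this step too the sum came within the allowance: 24.1 kcal/mol, 0.1 kcal/mol from its barrier at B3LYP-D3(BJ)/def2-SVP; without the median added the miss is 0.5 kcal/mol; this step is one of the 40 steps counted.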